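The bonds to be made and broken in `Clc1ccccc1[N+:8]([CH-:2][CH:9]=[CH2:4])=[CH2:5]>>Clc1ccccc1[N:8]1[CH:2]=[CH:9][CH2:4][CH2:5]1` are these: C5-C4 is absent on the left and present on the right, whereas N8-C5, C9-C4 and C2-C9 stand on both sides with a different order. As drawn, from left to right, this step is a 1,5-electrocyclisation of a C-vinyl azomethine ylide. The reactant, `[CH2:4]=[CH:9][CH-:2][N+:8](=[CH2:5])c1ccccc1Cl`, is an overall neutral molecule drawn with two formal charges, a positive charge on N8 and a negative charge on C2. N8 carries three groups: the methylene end C5, joined to it by a double bond; C2, joined to it by a single bond; and an aryl ring with a chlorine atom on the carbon next to the one attached to N8. C2 bears one hydrogen and links N8 to the vinyl group, whose inner carbon C9 bears one hydrogen and whose terminal carbon C4 bears two. C5 bears two hydrogens and no other substituent. Read along the chain, the atoms run C5, N8, C2, C9, C4, with the aryl ring outside the chain and a methylene carbon at each open end. C5-C4 is the new bond, and it closes the chain. N8-C5 drops to a single bond, C9-C4 drops to a single bond, and C2-C9 rises to a double bond. New in the product, `Clc1ccccc1[N:8]1[CH:2]=[CH:9][CH2:4][CH2:5]1`, is a five-membered ring in which N8 is an uncharged ring atom still bearing the aryl group, and C4 and C5 are joined methylene carbons. Both barriers are electronic energies in the gas phase, counted from the reactant at its lowest located minimum, on geometries from B3LYP-D3(BJ)/def2-SVP. This step's barrier is 9.4 kcal/mol at B3LYP-D3(BJ)/def2-SVP and 8.7 kcal/mol at ωB97M-V/def2-TZVP: it moves by -0.7 kcal/mol. In its class, 93 steps computed alike, the same change comes to -1.6 kcal/mol in the median and to between -1.9 kcal/mol and -0.6 kcal/mol in eight of ten: this step lies inside that span. In eight of ten or more of these steps the class's median, added to the barrier at B3LYP-D3(BJ)/def2-SVP, gave the barrier at ωB97M-V/def2-TZVP to within 1.0 kcal/mol: on a next step of the class computed alike allow for that much. On this step itself 9.4 kcal/mol with the median added gives 7.8 kcal/mol, 0.9 kcal/mol from the 8.7 kcal/mol at ωB97M-V/def2-TZVP: within that allowance; without the median added the miss is 0.7 kcal/mol; this step is itself among the 93 steps counted.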